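The forecaster thought straight away of the acetyl group on the alkyne. I write the step down before anything else: `C=C[C:5]#[N+:3][O-:1].CC(=O)[C:4]#[CH:9]>>C=C[c:5]1[n:3][o:1][cH:9][c:4]1C(C)=O`. The step drawn here, read from left to right, is a 1,3-dipolar cycloaddition of a nitrile oxide to an alkyne. Partner A is `C=C[C:5]#[N+:3][O-:1]`, which bears O1, N3 and C5, and partner B is `[CH:9]#[C:4]C(C)=O`, which bears C4 and C9.

I read the drawing now. C5 carries the vinyl group and sits between that group and N3. N3 is joined to O1. On the other molecule, C4 carries the acetyl group and C9 carries a hydrogen. C5-C4 forms. O1-C9 forms. Those two bonds close a ring of five atoms: O1, N3, C5, C4 and C9. That much I can commit to from the structures alone.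

Now I retell the forecaster's reasoning. The forecaster reasoned that the acetyl group would lower the empty orbital of the alkyne. It thought the filled orbital of partner A would have its largest coefficient on oxygen. That alone should make O1-C9 the shorter forming bond. The forecaster reasoned, mistakenly, that a carbon-carbon bond would be shorter at a given degree of formation, when such a bond is by nature longer than an oxygen-carbon bond. It thought oxygen-carbon bonds would be the looser ones in the transition state. The two lengths should then be fairly similar, with C5-C4 somewhat shorter than O1-C9.

The barrier should depend on two groups. The forecaster reasoned that the acetyl group would bring it down. It reasoned that the vinyl group would raise it slightly by stabilizing the reactant. The forecaster expected a strongly exothermic step. It concluded that the transition state would be early, with both bonds still long relative to their final lengths.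

I turn to the calculation and start with the geometry. The first question is the carbon-carbon contact. The optimised structure has C5-C4 at 2.27 Å at the transition state. The forecast of 2.22 Å for C5-C4 proved 0.05 Å too short, which counts as a hit.

I go to the oxygen side of the ring. Here the same structure shows O1-C9 at 2.21 Å. The forecast of 2.32 Å for O1-C9 proved 0.11 Å too long, which counts as a hit. But the guess that C5-C4 would be somewhat shorter than O1-C9 did not hold.

I want the finished bonds for scale. The path closes with C5-C4 at 1.45 Å at the product end of the path and O1-C9 at 1.33 Å.

Lengths alone will not do, so I need bond orders as well. The charges are IAO charges and the bond orders are of Wiberg's kind, in the IAO basis, at B3LYP-D3(BJ)/def2-SVP. The saddle point has a C5-C4 bond order of 0.24 at the transition state and an O1-C9 bond order of 0.24. C5-C4 has covered 21% of the way to its product bond order, and O1-C9 has covered 19% of the way to its product bond order. The two forming bonds have made 20% of their change in bond order on average. The blind forecast that the transition state would be early holds: the transition state is early.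

I stay at the saddle point and ask about the balance between the two new bonds. C5-C4 and O1-C9 are about equally far along at the transition state. The calculation assigns a synchronicity of 0.97 at the transition state. The path runs in one stage.

I look inside the partners next. The saddle point carries an N3-O1 bond order of 1.41 at the transition state, a C5-N3 bond order of 2.10 and a C4-C9 bond order of 2.54.

Next, the charge. Partner A has given up 0.05 e of charge at the transition state, and partner B has taken up 0.05 e of charge at the transition state.

Now I move to energies. Energies are given in electronic energy at M06-2X/def2-TZVP//B3LYP-D3(BJ)/def2-SVP in the gas phase and a barrier is counted from the separated molecules, unless something else is named. Reaching that geometry costs each partner something. The electronic distortion energy of partner B at B3LYP-D3(BJ)/def2-SVP in the gas phase, 6.9 kcal/mol, is smaller than that of partner A, 16.9 kcal/mol. Set against that stands an electronic interaction energy of -16.6 kcal/mol between the two distorted partners at the transition state at B3LYP-D3(BJ)/def2-SVP in the gas phase.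

Last comes the height of the climb. Two figures remain. The first is a barrier that comes to 7.3 kcal/mol in electronic energy above the separated molecules at B3LYP-D3(BJ)/def2-SVP in the gas phase. The second is a barrier that comes to 14.4 kcal/mol in electronic energy above the separated molecules at M06-2X/def2-TZVP//B3LYP-D3(BJ)/def2-SVP in the gas phase. The blind forecast of 11.0 kcal/mol for the barrier in electronic energy above the separated molecules at M06-2X/def2-TZVP//B3LYP-D3(BJ)/def2-SVP in the gas phase proved 3.4 kcal/mol too low.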